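Student: Which number is the barrier of this step, and from where do I count it?

Tutor: Start with the groups on the reacting atoms, as drawn: `C[Si](C)(C)C/[N:6]=[CH:4]/[CH:3]=[CH:7]\[O:9][C:2](C)=O>>C[Si](C)(C)C[N:6]([C:2](C)=O)/[CH:4]=[CH:3]\[CH:7]=[O:9]`. C2 carries a methyl group and a carbonyl oxygen, and it sits on O9 at one end of the chain. N6 stands at the other end, doubly bonded to C4 and carrying the silylmethyl group. C3 and C7 link C4 to O9. Across the drawing, the new bond N6-C2 forms and O9-C2 breaks. C4-C3 rises to a double bond, C7-O9 rises to a double bond, N6-C4 drops to a single bond and C3-C7 drops to a single bond.

As drawn, from left to right, this step is a 1,5-shift of an acyl group from oxygen to nitrogen.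

The forecaster reasoned that the chain would hold the two ends near each other. It argued that an imine nitrogen was a weaker nucleophile than an amine. A transition structure carrying separated charges should be poorly stabilised. The forecaster expected the enol oxygen to be a reasonable leaving group. For the overall step, the forecaster reasoned that an amide in place of an ester would help, and that conjugation from the amide nitrogen to the aldehyde oxygen would stabilise the product. It expected the step to run downhill.

Now to your question, with one convention first. What follows is electronic energy at ωB97M-V/def2-TZVP on geometries from B3LYP-D3(BJ)/def2-SVP in the gas phase wherever nothing else is named, with each barrier counted from the reactant at its lowest located minimum. The calculation gives this step a 10.1 kcal/mol barrier in electronic energy above the reactant at its lowest located minimum at ωB97M-V/def2-TZVP//B3LYP-D3(BJ)/def2-SVP in the gas phase. As for the height of the climb, the blind forecast of 30.0 kcal/mol for the barrier in electronic energy above the reactant at its lowest located minimum at ωB97M-V/def2-TZVP//B3LYP-D3(BJ)/def2-SVP in the gas phase was 19.9 kcal/mol too high.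

Now go through the kinds of energy. Zero-point energy brings us to a 10.3 kcal/mol barrier in electronic energy with zero-point energy above the reactant at its lowest located minimum at ωB97M-V/def2-TZVP//B3LYP-D3(BJ)/def2-SVP in the gas phase. Enthalpy comes next, with a 9.4 kcal/mol barrier in enthalpy above the reactant at its lowest located minimum at ωB97M-V/def2-TZVP//B3LYP-D3(BJ)/def2-SVP in the gas phase. Free energy enters with a 12.0 kcal/mol barrier in free energy (harmonic, 1 atm) above the reactant at its lowest located minimum at ωB97M-V/def2-TZVP//B3LYP-D3(BJ)/def2-SVP in the gas phase. A separate treatment of the low modes gives an 11.5 kcal/mol barrier in free energy (low modes after Grimme, 1 atm) above the reactant at its lowest located minimum at ωB97M-V/def2-TZVP//B3LYP-D3(BJ)/def2-SVP in the gas phase. The standard state of a free energy for dissolved species is the fixed concentration at which each one is taken to stand. The harmonic treatment on that footing gives a 12.0 kcal/mol barrier in free energy (harmonic, 1 M) above the reactant at its lowest located minimum at ωB97M-V/def2-TZVP//B3LYP-D3(BJ)/def2-SVP in the gas phase. The low-mode treatment on that footing gives an 11.5 kcal/mol barrier in free energy (low modes after Grimme, 1 M) above the reactant at its lowest located minimum at ωB97M-V/def2-TZVP//B3LYP-D3(BJ)/def2-SVP in the gas phase.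

Your second question is the starting point. The path has a zero of its own, and from it the calculation records a 10.1 kcal/mol barrier in electronic energy above the minimum at the reactant end of the path at ωB97M-V/def2-TZVP//B3LYP-D3(BJ)/def2-SVP in the gas phase.

Where does the step lead? The path ends with a -0.4 kcal/mol reaction energy in electronic energy between the minima at the two ends of the path at ωB97M-V/def2-TZVP//B3LYP-D3(BJ)/def2-SVP in the gas phase. The calculation also reports a -2.0 kcal/mol reaction energy in electronic energy between the minima at the two ends of the path at B3LYP-D3(BJ)/def2-SVP in the gas phase. The two sides show a -7.2 kcal/mol reaction energy in electronic energy between the separate, relaxed molecules of the two sides at ωB97M-V/def2-TZVP//B3LYP-D3(BJ)/def2-SVP in the gas phase. The blind forecast of -14.0 kcal/mol for the reaction energy in electronic energy between the separate, relaxed molecules of the two sides at ωB97M-V/def2-TZVP//B3LYP-D3(BJ)/def2-SVP in the gas phase was 6.8 kcal/mol too low.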